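Notes to self: start from the groups around the reacting atoms in the labelled reaction, `O=C1C[C@@]2(C[C@@H:9]3[C:4](=O)[O:3][C@H:7]2[CH:8]=[CH:6]3)C(=O)O1>>O=[C:4]=[O:3].O=C1C[C@@]2(C[CH:9]=[CH:6][CH:8]=[CH:7]2)C(=O)O1`. As drawn, from left to right, this step is a retro-Diels-Alder loss of carbon dioxide from the bicyclic adduct of a 2-pyrone and an alkene.

The reactant is a bridged bicycle with C9 and C7 as its bridgeheads. Three bridges run between them: C4 and O3, the lactone unit; C6 and C8, the alkene; and a saturated two-carbon bridge made of a methylene and a quaternary carbon. C9 carries one hydrogen, the lactone carbonyl carbon C4, the alkene carbon C6 and the methylene of the saturated bridge. C7 carries one hydrogen, the lactone oxygen O3, the alkene carbon C8 and the quaternary carbon. The neighbours of the two bridgeheads therefore differ: a methylene on the C9 side, a carbon with no hydrogen on the C7 side. That quaternary carbon is a spiro centre. Besides C7 and the bridge methylene, it bears a carbonyl carbon and a second methylene, and both of these belong to a five-membered cyclic anhydride. One of the anhydride's two carbonyl groups sits directly on the spiro centre; the other is reached through the second methylene. C4 bears its carbonyl oxygen, and C6 and C8 each carry one hydrogen and no substituent.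

Now the bonds. Two bonds break: C9-C4 and C7-O3. C4, O3 and the carbonyl oxygen on C4 leave as carbon dioxide, and O3-C4 rises to a double bond. In the carbon ring left behind, C9-C6 rises to a double bond, C8-C7 rises to a double bond, and C6-C8 drops to a single bond. No two atoms that were apart in the reactant end up bonded. The organic product is a six-membered carbocycle with two conjugated double bonds, joined at the spiro centre to the five-membered anhydride. The anhydride and both methylene groups come through as drawn. The reactant has three stereocentres drawn, at C9, C7 and the spiro carbon; in the diene the spiro carbon is the one that remains.

A bond's progress is the share made of its change in Wiberg bond order from end to end of the path; the energies, electronic, in the gas phase, at B3LYP-D3(BJ)/def2-SVP, count from the minimum at the reactant end of the path. This step's barrier is 32.5 kcal/mol and its reaction energy -8.7 kcal/mol. The saddle point in numbers: C9-C4 1.77 Å (bond order 0.60) and C7-O3 2.19 Å (bond order 0.27). The 246 steps of its class, computed alike, have a median of 54% for how far the two breaking bonds have come at the saddle point, and eight of ten lie between 53% and 55%; here it is 53% on the mean: this step lies at the lower edge of that span, within a point of its end. Up to a reaction energy of -9.5 kcal/mol, their median, these steps make up the more downhill half, with saddle points at a median of 54%; the other half at 54%: within a point of each other: in this class the two halves do not part; this step is of the less downhill half. Beside two other classes computed alike, from the most downhill on, each with its median reaction energy and the median of how far the bonds have come at its saddle points: a 1,3-dipolar cycloaddition of a nitrile ylide to a nitrile, 37 steps: -58.2 kcal/mol, 23%; this step's class, 246 steps: -9.5 kcal/mol, 54%; a [2+2] cycloreversion of a 4-alkylidene beta-lactone to two ketenes, 54 steps: +24.5 kcal/mol, 57%. Over the steps of this step's class the bond in C9-C4's place is the further along at the saddle point in 0 of every 100, the one in C7-O3's place in 100; in 0 the two are level or no call can be made; in this step C7-O3 is the further along. In this step's class the bonds have come within one point of the class's median in eight of ten or more of the steps: so much to allow for on a next step of the class. This step's barrier is better taken from ωB97M-V/def2-TZVP, which on the same geometries gives 39.5 kcal/mol.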